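When `[CH2:2]=[N+:9]=[N-:7]` adds across the triple bond of `[CH:1]#[C:3]c1ccc(C(C)=O)cc1`, which of the two possible orientations has the lower barrier, and what sets the two transition states apart?

Start with the structures. In the alkyne, C3 carries the aryl ring, and that ring holds an acetyl group para to the triple bond, while C1 carries one hydrogen. In the other molecule, C2 is a methylene end bonded to N9, the central nitrogen with the formal positive charge, and N7 is the terminal nitrogen with the formal negative charge. Two pairings of these ends with the alkyne carbons are open. One is the substituted carbon at carbon path, drawn as `[CH2:2]=[N+:9]=[N-:7].CC(=O)c1ccc([C:3]#[CH:1])cc1>>CC(=O)c1ccc([C:3]2=[CH:1][N:7]=[N:9][CH2:2]2)cc1`: C2-C3 forms and N7-C1 forms, a five-membered ring closes, and C3 ends up bonded to the methylene carbon C2. The other is the substituted carbon at nitrogen path, drawn as `[CH2:2]=[N+:9]=[N-:7].CC(=O)c1ccc([C:3]#[CH:1])cc1>>CC(=O)c1ccc([C:3]2=[CH:1][CH2:2][N:9]=[N:7]2)cc1`: C2-C1 forms and N7-C3 forms, a five-membered ring closes again, and C3 ends up bonded to the ring nitrogen N7. In both products C3 and C1 are joined by a double bond, N7 and N9 by a double bond, and C2 and N9 by a single bond.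

The forecaster reasoned that the dominant interaction should join the dipole carbon C2 to the alkyne carbon with the larger coefficient in the low-lying empty orbital. The forecaster argued that the aryl ring and the acetyl group should delocalize negative charge building at C3. That would leave C1 as the electrophilic end for C2 to attack. An attack of C2 on C3 would then run against this polarization. The forecaster expected that the substituted carbon at nitrogen path would have the lower barrier, and it guessed a size for the gap.

The setting, unless another is named: electronic energy, ωB97M-V/def2-TZVP//B3LYP-D3(BJ)/def2-SVP, the gas phase, with a barrier measured from the separated molecules. The blind forecast that the substituted carbon at nitrogen path would have the lower barrier holds: the barrier in electronic energy above the separated molecules at ωB97M-V/def2-TZVP//B3LYP-D3(BJ)/def2-SVP in the gas phase on the substituted carbon at nitrogen path, 15.8 kcal/mol, is lower than that on the substituted carbon at carbon path, 17.1 kcal/mol. Concerning the size of the gap, the blind forecast of 3.0 kcal/mol for the gap by which the substituted carbon at nitrogen path would lie below the other, both barriers taken in electronic energy above the separated molecules at ωB97M-V/def2-TZVP//B3LYP-D3(BJ)/def2-SVP in the gas phase, came out 1.7 kcal/mol too large, which counts as a hit.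

The substituted carbon at nitrogen path is favoured over the substituted carbon at carbon path, of the paths computed. In the calculation, the barrier in electronic energy above the separated molecules at ωB97M-V/def2-TZVP//B3LYP-D3(BJ)/def2-SVP in the gas phase of the substituted carbon at carbon path lies 1.3 kcal/mol above that of the substituted carbon at nitrogen path. For the two ring products, the reaction energy in electronic energy between the separate, relaxed molecules of the two sides at ωB97M-V/def2-TZVP//B3LYP-D3(BJ)/def2-SVP in the gas phase on the substituted carbon at carbon path, -56.4 kcal/mol, is higher than that on the substituted carbon at nitrogen path, -58.1 kcal/mol.

Next come the saddle points, where the reacting atoms form a ring of five atoms on each path. Bond orders are Wiberg bond orders in the IAO basis and charges are IAO charges, at B3LYP-D3(BJ)/def2-SVP. The transition state is early in both paths. One saddle point shows lengths of 2.26 Å for C2-C3 and 2.26 Å for N7-C1 at the transition state of the substituted carbon at carbon path. At the transition state of the substituted carbon at carbon path, C2-C3 and N7-C1 are about equally far along. Its counterpart shows lengths of 2.15 Å for C2-C1 and 2.56 Å for N7-C3 at the transition state of the substituted carbon at nitrogen path. At the transition state of the substituted carbon at nitrogen path, N7-C3 is less advanced than C2-C1.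

For the charges, the two paths are about the same in the charge on C2 and the charge on N7, all at the transition state. On the alkyne carbons the calculation places a charge of -0.06 e on C3 at the transition state of the substituted carbon at carbon path and a charge of -0.23 e on C1. On the other path these two atoms carry a charge of -0.22 e on C1 at the transition state of the substituted carbon at nitrogen path and a charge of -0.07 e on C3.

Once more, for the same two saddle points, the barrier in electronic energy above the separated molecules at B3LYP-D3(BJ)/def2-SVP in the gas phase on the substituted carbon at carbon path, 14.2 kcal/mol, is higher than that on the substituted carbon at nitrogen path, 11.5 kcal/mol.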